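`N#C[C:2]([CH:4]=[CH2:6])=[CH2:7].CO/[CH:9]=[CH:3]/C#N`

Six atoms make up the ring in which the bonds change: C2, C4, C6, C9, C3 and C7. Four of them belong to the diene, in the sequence C7, C2, C4, C6, and two belong to the alkene partner `CO/C=C/C#N`, the same molecule in all five members. Written out with labels for the cyano member, the step is `N#C[C:2]([CH:4]=[CH2:6])=[CH2:7].CO/[CH:9]=[CH:3]/C#N>>CO[C@@H:9]1[CH2:6][CH:4]=[C:2](C#N)[CH2:7][C@H:3]1C#N`. Two new bonds form across the two molecules. C6, the methylene end of the diene next to C4, forms a new bond to C9, the carbon that carries the methoxy group. C7, the other methylene end, attached to C2, forms a new bond to C3, the carbon that carries the cyano group of the partner. The four remaining bonds of the ring belong to the drawn double and single bonds of the reactants. C4-C2 rises to a double bond, C6-C4 drops to a single bond, C2-C7 drops to a single bond, and C9-C3 drops to a single bond. No atom leaves either molecule: each product holds every atom of its two reactants, in a six-membered ring with one double bond, as in `CO[C@@H]1CC=C(C#N)C[C@H]1C#N`.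

The members differ in one place, the group on C2. That carbon is an inner carbon of the diene and one of the six reacting atoms, yet it takes up no new bond itself. Counted from C2, C7 lies one bond away and C6 lies two bonds away. In every product the varied group stays on the ring double bond, and C7 separates it from C3. The cyano member therefore holds two cyano groups in its product, one on C2 and one on C3. By the atom bonded to C2, the members fall into two groups. In the cyano member `C=CC(=C)C#N`, the trifluoromethyl member `C=CC(=C)C(F)(F)F` and the methyl member `C=CC(=C)C`, that atom is carbon. This carbon is triple-bonded to nitrogen in the first, bears three fluorine atoms in the second and bears three hydrogen atoms in the third. In the bromo member `C=CC(=C)Br` and the fluoro member `C=CC(=C)F`, that atom is a halogen. All five share the ring of six reacting atoms and the list of bonds that change. Two questions stand open from the drawings: how high is the barrier for each member, and what else changes from member to member along with it?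

The height of the barrier comes with a convention: energies are given in electronic energy at ωB97M-V/def2-TZVP//B3LYP-D3(BJ)/def2-SVP in the gas phase, unless something else is named, and a barrier is counted from the separated molecules. For the cyano member the calculation finds a barrier of 24.2 kcal/mol in electronic energy above the separated molecules at ωB97M-V/def2-TZVP//B3LYP-D3(BJ)/def2-SVP in the gas phase for the cyano member. Its neighbours in the series are the two members with a fluorine-bearing carbon or a bromine on C2: the barrier in electronic energy above the separated molecules at ωB97M-V/def2-TZVP//B3LYP-D3(BJ)/def2-SVP in the gas phase for the trifluoromethyl member, 24.0 kcal/mol, is lower than that for the bromo member, 25.2 kcal/mol. The remaining two members stand together: the highest barriers in electronic energy above the separated molecules at ωB97M-V/def2-TZVP//B3LYP-D3(BJ)/def2-SVP in the gas phase in the series are about the same: 27.4 kcal/mol for the fluoro member and 27.2 kcal/mol for the methyl member. Across the five, the computed spread is a range of 3.4 kcal/mol between the lowest and the highest value of the barrier in electronic energy above the separated molecules at ωB97M-V/def2-TZVP//B3LYP-D3(BJ)/def2-SVP in the gas phase in the series. Beside it stands a range of 4.0 kcal/mol between the lowest and the highest value of the barrier in electronic energy above the separated molecules at B3LYP-D3(BJ)/def2-SVP in the gas phase in the series.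

How far has each new bond come at these transition states? For this question, by bond order is meant the Wiberg bond order in the IAO basis, at B3LYP-D3(BJ)/def2-SVP. Take the cyano diene: C6-C9 has made 35% of its change in bond order at the transition state of the cyano member, while C7-C3 has made 43% of its change in bond order. With bromine on C2, C6-C9 has made 42% of its change in bond order at the transition state of the bromo member, and C7-C3 has made 38% of its change in bond order. The trifluoromethyl group brings its own pair of values: C6-C9 has made 39% of its change in bond order at the transition state of the trifluoromethyl member, and C7-C3 has made 38% of its change in bond order. At the transition state of the trifluoromethyl member, C6-C9 and C7-C3 are about equally far along. The fluoro member has C6-C9 has made 44% of its change in bond order at the transition state of the fluoro member, and C7-C3 has made 37% of its change in bond order. With the methyl group on C2, C6-C9 has made 44% of its change in bond order at the transition state of the methyl member, and C7-C3 has made 35% of its change in bond order. Where on the path does each saddle point lie? The transition state of the fluoro member is central, and the transition state of the methyl member is early. The transition state of the cyano member is early, the transition state of the trifluoromethyl member is early, and the transition state of the bromo member is early.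

One quantity at a time now, beginning with the reaction energy. The calculation sets each product against its two reactants, in rising order of the reaction energy in electronic energy between the separate, relaxed molecules of the two sides at ωB97M-V/def2-TZVP//B3LYP-D3(BJ)/def2-SVP in the gas phase: the trifluoromethyl member, -44.0 kcal/mol; the bromo member, -42.0 kcal/mol, and the cyano member, -42.0 kcal/mol, and the methyl member, -41.5 kcal/mol, about the same; the fluoro member, -40.2 kcal/mol. Does the reaction energy go along with the barrier here?

Among the five members, in every pair that differs in both, the lower barrier in electronic energy above the separated molecules at ωB97M-V/def2-TZVP//B3LYP-D3(BJ)/def2-SVP in the gas phase goes with the lower reaction energy between the separate, relaxed molecules of the two sides; in two further pairs the barrier differs though the reaction energy does not.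

Attention now turns to the C6-C9 distance in the optimised saddle points. Member by member, in rising order of the length of C6-C9 at the transition state: the fluoro member, 2.10 Å, and the methyl member, 2.10 Å, about the same; the bromo member, 2.14 Å; the trifluoromethyl member, 2.19 Å; the cyano member, 2.25 Å. Does the C6-C9 distance go along with the barrier?

Among the five members, in every pair that differs in both, the lower barrier in electronic energy above the separated molecules at ωB97M-V/def2-TZVP//B3LYP-D3(BJ)/def2-SVP in the gas phase goes with the longer C6-C9 distance at the transition state.

The other new bond is C7-C3, on the side of the ring that holds the varied group. The optimised structures have C7-C3 measuring 2.16 Å at the transition state of the cyano member and C7-C3 measuring 2.26 Å at the transition state of the bromo member. They also have C7-C3 measuring 2.25 Å at the transition state of the trifluoromethyl member, C7-C3 measuring 2.29 Å at the transition state of the fluoro member and C7-C3 measuring 2.31 Å at the transition state of the methyl member. Does the C7-C3 distance go along with the barrier?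

Among the five members, in every pair that differs in both, the lower barrier in electronic energy above the separated molecules at ωB97M-V/def2-TZVP//B3LYP-D3(BJ)/def2-SVP in the gas phase goes with the shorter C7-C3 distance at the transition state; in two further pairs the barrier differs though that distance does not.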